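Which bonds have to be made and broken in the step `C[C:6](C/[C:3](O)=[C:5](\C)O)=[O:9]>>C[C:6]12C[C:3]1(O)[C:5](C)(O)[O:9]2`, and how far apart do its barriers stand in two kinds of calculation?

A carbon-carbon bond forms, a carbon-oxygen bond forms, a carbon-carbon double bond becomes a single bond and a carbon-oxygen double bond becomes a single bond: this pattern the step shares with the other members of its class, steps that start from one molecule, all from a public data set, all recomputed alike. The sorting looks at the changing bonds and at which of them share an atom, at nothing beyond in the molecule; the members hold up to 9 non-hydrogen atoms.

The bonds to make are C3-C6 and C5-O9, and no bond breaks outright. C3-C5 drops to a single bond, and C6-O9 drops to a single bond. The reactant is an open chain with a ketone at one end and an enediol at the other, the two joined by one methylene group. C6 is the ketone carbon: it bears a methyl group, the methylene group and the doubly bonded O9. C3 and C5 are the two carbons of the enediol double bond. C3 bears a hydroxyl group and the methylene group, and C5 bears a hydroxyl group and a methyl group. The product is a bicycle of five ring atoms, in which a three-membered ring of C3, C6 and the methylene carbon shares the new C3-C6 bond with a four-membered ring of C3, C5, O9 and C6. O9 is now a ring ether oxygen between C5 and C6, and C5, with its hydroxyl group and O9, is a hemiketal carbon.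

Electronic energies in the gas phase, barriers from the minimum at the reactant end of the path; both levels on geometries from B3LYP-D3(BJ)/def2-SVP. -0.5 kcal/mol: by so much this step's barrier moves from B3LYP/def2-SVP, 66.9 kcal/mol, to B3LYP-D3(BJ)/def2-SVP, 66.4 kcal/mol. The class's own record, 118 steps computed alike: a median move of -0.4 kcal/mol, eight of ten from -0.9 kcal/mol to +0.4 kcal/mol: this step lies inside that span. A small median move, -0.4 kcal/mol: the allowance is what to mind; for a next step computed alike expect the barrier at B3LYP-D3(BJ)/def2-SVP within 0.8 kcal/mol of its barrier at B3LYP/def2-SVP plus the class's median: the sum lay that near in eight of ten or more of the steps counted. Taken as it is, this step's barrier at B3LYP/def2-SVP misses the one at B3LYP-D3(BJ)/def2-SVP by 0.5 kcal/mol; with the median added it reads 66.5 kcal/mol and misses by 0.1 kcal/mol: within the allowance. This step is itself among the 118 steps counted.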